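How high is the barrier of this step, and how far does that number differ from one level of theory to the next?

Start with the drawing, before any energy: `COC(=O)[c:2]1o[cH:9][cH:3][cH:8]1.Fc1cc(F)cc([CH:5]=[O:4])c1>>COC(=O)[C@:2]12O[C@H:9]([CH:3]=[CH:8]1)[C@@H:5](c1cc(F)cc(F)c1)[O:4]2`. In the five-membered ring of `COC(=O)[c:2]1[cH:8][cH:3][cH:9]o1`, C2 carries the ester group and is bonded to the ring oxygen and to C8. C9 stands on the other side of that oxygen, carries a hydrogen and is bonded to C3. In `[O:4]=[CH:5]c1cc(F)cc(F)c1`, the aldehyde carbon C5 carries the difluorophenyl ring and is double-bonded to O4.

The step drawn here, read from left to right, is a hetero-Diels-Alder reaction of a diene with a heterodienophile. Two bonds form, C9-C5 and C2-O4. C5-O4 drops to a single bond, C9-C3 and C8-C2 drop to single bonds, and C3-C8 rises to a double bond.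

The saddle point and the minima on both sides were optimised at B3LYP-D3(BJ)/def2-SVP, and every other level in this answer is a single point on those geometries. At that saddle point the reacting atoms form a ring of six atoms, and the transition state is exo.

So there are three questions to take in turn. How high is the saddle point over the separated molecules? What is the reaction energy? How far do these two numbers differ from level to level?

What follows is electronic energy at B3LYP-D3(BJ)/def2-SVP in the gas phase, with each barrier counted from the separated molecules, wherever nothing else is named. For the climb to the saddle point, the calculation gives a 26.1 kcal/mol barrier in electronic energy above the separated molecules at B3LYP-D3(BJ)/def2-SVP in the gas phase. The step as a whole comes with a 13.3 kcal/mol reaction energy in electronic energy between the separate, relaxed molecules of the two sides at B3LYP-D3(BJ)/def2-SVP in the gas phase.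

Now take the level that differs from the geometry's own in its basis set alone. Here the step has a 25.4 kcal/mol barrier in electronic energy above the separated molecules at B3LYP-D3(BJ)/6-31G(d)//B3LYP-D3(BJ)/def2-SVP in the gas phase, along with a 12.2 kcal/mol reaction energy in electronic energy between the separate, relaxed molecules of the two sides at B3LYP-D3(BJ)/6-31G(d)//B3LYP-D3(BJ)/def2-SVP in the gas phase. Going from B3LYP-D3(BJ)/def2-SVP to B3LYP-D3(BJ)/6-31G(d)//B3LYP-D3(BJ)/def2-SVP, in electronic energy in the gas phase, moves the barrier, counted from the separated molecules, by 0.7 kcal/mol: the two values count as about the same.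

Three levels on one other basis set remain, one functional after another. The first of them yields a 24.8 kcal/mol barrier in electronic energy above the separated molecules at PBE0-D3(BJ)/def2-TZVP//B3LYP-D3(BJ)/def2-SVP in the gas phase, along with an 8.8 kcal/mol reaction energy in electronic energy between the separate, relaxed molecules of the two sides at PBE0-D3(BJ)/def2-TZVP//B3LYP-D3(BJ)/def2-SVP in the gas phase. Going from B3LYP-D3(BJ)/def2-SVP to PBE0-D3(BJ)/def2-TZVP//B3LYP-D3(BJ)/def2-SVP, in electronic energy in the gas phase, lowers the barrier, counted from the separated molecules, by 1.3 kcal/mol.

The second has a 28.1 kcal/mol barrier in electronic energy above the separated molecules at M06-2X/def2-TZVP//B3LYP-D3(BJ)/def2-SVP in the gas phase, and with it a 9.6 kcal/mol reaction energy in electronic energy between the separate, relaxed molecules of the two sides at M06-2X/def2-TZVP//B3LYP-D3(BJ)/def2-SVP in the gas phase. Going from B3LYP-D3(BJ)/def2-SVP to M06-2X/def2-TZVP//B3LYP-D3(BJ)/def2-SVP, in electronic energy in the gas phase, raises the barrier, counted from the separated molecules, by 2.0 kcal/mol.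

The third brings a 29.9 kcal/mol barrier in electronic energy above the separated molecules at ωB97X-D/def2-TZVP//B3LYP-D3(BJ)/def2-SVP in the gas phase, and with it a 12.1 kcal/mol reaction energy in electronic energy between the separate, relaxed molecules of the two sides at ωB97X-D/def2-TZVP//B3LYP-D3(BJ)/def2-SVP in the gas phase. Going from B3LYP-D3(BJ)/def2-SVP to ωB97X-D/def2-TZVP//B3LYP-D3(BJ)/def2-SVP, in electronic energy in the gas phase, raises the barrier, counted from the separated molecules, by 3.8 kcal/mol.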